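Let us put the step on the board: `C(n1ccc2-c(nc(-c3ccccc3)n2)c1)c1ccc[n:3]c1.c1c(F)ccc(c1)[CH2:8][Br:7]>>n1c2ccn(cc-2nc1-c1ccccc1)Cc1ccc[n+:3]([CH2:8]c2ccc(cc2)F)c1.[Br-:7]`. We read the reacting atoms off the drawing. N3 is the ring nitrogen of the pyridine ring in the substrate, with a ring carbon on each side. One ring atom away from N3 stands the carbon that carries the methylene link to the fused ring system, and that system bears the phenyl group. C8 is a methylene carbon, and it carries Br7 and a benzene ring with fluorine in the para position. In the product N3 has a positive formal charge, and Br7 is a bromide ion. The N3-C8 bond forms and the C8-Br7 bond breaks. In kind, the step is an SN2 attack on an alkyl halide by a pyridine-type ring nitrogen.

How high is the barrier of this step? In which kind of energy do we quote it, and from which zero do we count it? For a number we need a convention: the measure is gas-phase electronic energy, from the separate molecules, unless said otherwise. The coordinates and energies were obtained with OrbMol v2, which is a neural network potential.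

For the saddle point of this step, the calculation shows a barrier of 21.9 kcal/mol, in electronic energy, above the separate molecules. Now we turn to the kind of energy. The treatment of low modes after Grimme gives each vibration an entropy between that of a harmonic oscillator and that of a free rotor, the softer the vibration the closer to the rotor, while zero-point energy and enthalpy stay harmonic. With that treatment, the same saddle point stands at a barrier of 37.6 kcal/mol, in free energy (298 K and 1 atm, low modes treated after Grimme), above the isolated molecules. Free energy instead of electronic energy raises the barrier measured from the separated molecules by 15.7 kcal/mol. One initial conformer stands behind the barrier.

From where do we count? The two partners also form a minimum of their own, and this gives us a second zero. On that zero the saddle point has a barrier of 32.8 kcal/mol, in electronic energy, above the two partners' complex. The electronic barrier is 10.9 kcal/mol higher from the complex of the two partners than from the isolated molecules. In free energy, the second zero gives a barrier of 34.1 kcal/mol, in free energy, above the complex of both partners. The potential was trained to match ωB97M-V with def2-TZVPD.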